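The groups next to the metal open the answer to your question: what does this hydrogen transfer cost? Here is the step: `[Rh+2:7]<-1<-2<-3<-4([O:1]C(=[O:2])C)(<-[cH]5[cH]1[cH]4[cH-]3[cH]52)<-[n:6]1c(-c2ccc(c[cH:4]2)OC)ccnc1[NH:5]c1ccc(cc1)C(OC)=O>>[Rh+2:7]1<-2<-3<-4<-5(<-[n:6]6c(-c7[c:4]1cc(OC)cc7)ccnc6[NH:5]c1ccc(cc1)C(=O)OC)(<-[O:1]=C(C)[OH:2])<-[cH]1[cH]2[cH]5[cH-]4[cH]13`

The neural network potential OrbMol v2 gave both energies and geometries. At the start Rh7 carries cyclopentadienyl and acetate, and the pyrimidine nitrogen N6 sits on Rh7 as well. Arrows in the drawing mark ligand atoms that lend electrons to the metal, and arrows from neighbouring carbons stand for one side-on hold. The acetate holds Rh7 through O1, and its other oxygen, O2, stays off the metal. The pyrimidine ring carries the methoxy-bearing aryl ring that contains C4, and its amine arm, with H5 on the nitrogen, leads to a ring bearing a methyl ester. At the start C4 is within reach of Rh7, a contact that is not drawn. The step is a carbon-hydrogen cleavage at rhodium in which a bound carboxylate takes the hydrogen. By the drawing, Rh7-C4 and H4-O2 form, and C4-H4 breaks. In the end form, Rh7, N6 and C4 lie in a five-membered ring. The system holds a single positive charge overall, and the counterion was left out. Opening the carboxylate chelate comes before this step and is not in the barrier.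

Working from the kind of step, the drawing and a short note on the start, with no number in hand, the forecaster reasoned that the aryl hydrogen already lay against the metal, that the cost of bringing the arene up had largely been paid, and that the barrier ought to stay modest. It judged the bare cyclopentadienyl ring less electron-rich than a permethylated one, which left rhodium more electrophilic, acidified H4 and favoured a concerted passage to the pendant O2 through a six-membered arrangement. It gave the methoxy group, meta to C4, only a faint say at that carbon, set the remote ester aside and counted the amine hydrogen a spectator with perhaps a weak contact to the carboxylate. At the saddle point it pictured the bond from Rh7 to C4 almost formed and H4 roughly midway between C4 and O2. It then weighed the strong rhodium-aryl bond and the new five-membered chelate against the loss of the anionic oxygen donor, and it judged that loss to cancel much of the gain, leaving the step only slightly downhill.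

Now the calculation. Rh7-C4 is 2.49 Å in the reactant form, 2.19 Å at the transition state and 2.02 Å in the product form, and for Rh7-C4 in the transition state the guess, 2.19 Å, equals what was computed. C4-H4 passes from 1.09 Å in the reactant form to 1.29 Å at the saddle, and for C4-H4 in the transition state the guess came to 1.32 Å, 0.03 Å too long. At the saddle point H4-O2 is 1.38 Å, in the product form 0.98 Å. The angle C4-H4-O2 measures 164° at the saddle, and at the saddle point the angle O1-Rh7-C4 comes to 103°. The angle N6-Rh7-C4 moves from 78° at the saddle to 79° in the product form. Rh7-O1 passes from 2.04 Å through 2.08 Å in the transition structure to 2.14 Å. In the reactant form the distance H5···O1 is 2.0 Å, at the saddle point 2.0 Å, in the product form 2.5 Å.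

OrbMol v2 aims to copy ωB97M-V/def2-TZVPD, and a small network trained at this level on like steps corrected the electronic energies. The electronic energies contain no zero-point energy, while a hydrogen moves in this step. Barriers start from the starting minimum, as gas-phase electronic energy. Your answer is a climb of 7.6 kcal/mol to the saddle point. One starting conformer underlies the barrier. For the barrier the guess was 8.0 kcal/mol, 0.4 kcal/mol too high. The end lies 12.0 kcal/mol below the start. For the end minus the start the guess came to -2.0 kcal/mol, 10.0 kcal/mol too high.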